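`O=[C:3]1[CH:4]=[C:8](C(F)(F)F)[C@H:6]1C(F)(F)F`

The single change between the two structures is the group on C6: a trifluoromethyl group in `O=[C:3]1[CH:4]=[C:8](C(F)(F)F)[C@H:6]1C(F)(F)F`, a trimethylsilyl group in `C[Si](C)(C)[C@H:6]1[C:3](=O)[CH:4]=[C:8]1C(F)(F)F`. Everything else is held in common, including the trifluoromethyl group on C8 and the carbonyl carbon C3. Each reactant is a ketone with a four-membered ring. The reaction opens that ring, as drawn for the trifluoromethyl member: `O=[C:3]1[CH:4]=[C:8](C(F)(F)F)[C@H:6]1C(F)(F)F>>O=[C:3]=[CH:4]/[C:8](C(F)(F)F)=[CH:6]\C(F)(F)F`. In the drawing, C3-C6 breaks. C3-C4 rises to a double bond, C8-C6 rises to a double bond, and C4-C8 drops to a single bond. The trimethylsilyl member opens in the same manner, with its group staying on C6. The varied group stands on an atom that loses a bond: C6 is one end of the bond that breaks.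

What does this exchange of groups do to the barrier? How far has C3-C6 travelled at each transition state? And where does each step end?

What follows is electronic energy at ωB97M-V/def2-TZVP on geometries from B3LYP-D3(BJ)/def2-SVP in the gas phase, with each barrier counted from the minimum at the reactant end of the path, wherever nothing else is named. For the ring opening itself, from the trimethylsilyl member to the trifluoromethyl member the barrier in electronic energy above the minimum at the reactant end of the path at ωB97M-V/def2-TZVP//B3LYP-D3(BJ)/def2-SVP in the gas phase goes up by 3.2 kcal/mol, from 24.9 kcal/mol to 28.1 kcal/mol.

The transition states come next, and with them the one bond that breaks. C6 carries the varied group, and C3-C6 is the bond to ask about. For the progress of that bond, the bond orders are of Wiberg's kind, in the IAO basis, at B3LYP-D3(BJ)/def2-SVP. Side by side, the two members are about the same in the C3-C6 distance and the share of its change in bond order that C3-C6 has made, all at the transition state.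

That leaves the open chains at the far end of the path, where the ring is gone in both members. Here the reaction energy in electronic energy between the minima at the two ends of the path at ωB97M-V/def2-TZVP//B3LYP-D3(BJ)/def2-SVP in the gas phase for the trifluoromethyl member, -3.3 kcal/mol, is lower than that for the trimethylsilyl member, -1.5 kcal/mol.

How far does the effect of the change on the barrier hang on the method? For comparison, the calculation also gives a barrier of 22.8 kcal/mol in electronic energy above the minimum at the reactant end of the path at B3LYP-D3(BJ)/def2-SVP in the gas phase for the trimethylsilyl member. Beside it stands a barrier of 25.8 kcal/mol in electronic energy above the minimum at the reactant end of the path at B3LYP-D3(BJ)/def2-SVP in the gas phase for the trifluoromethyl member.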